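Seeing `COC(=O)[N-:3][N+:2](C)=[CH2:1].CC(=O)N[CH:8]=[CH2:4]>>COC(=O)[N:3]1[N:2](C)[CH2:1][CH2:4][C@H:8]1NC(C)=O`, the forecaster reasoned that the acetamido nitrogen would push electron density onto the end carbon C4. It reasoned that the ester group on N3 would draw density out of the other molecule and leave C1 as the electrophilic end.

As drawn, from left to right, this step is a 1,3-dipolar cycloaddition of an azomethine imine to an alkene. Partner A is `[CH2:1]=[N+:2](C)[N-:3]C(=O)OC`, which bears C1, N2 and N3, and partner B is `[CH2:4]=[CH:8]NC(C)=O`, which bears C4 and C8. The drawing is easy to read. N2 bears the methyl group and a positive formal charge, N3 bears the ester group and a negative one, and C1 is the methylene end joined to N2 by a double bond. In the other molecule, C4 is the bare methylene end of the double bond and C8 carries the acetamido group. Two bonds form, C1-C4 and N3-C8. C1-N2 drops to a single bond, and C4-C8 drops to a single bond. The product has a five-membered ring with the two nitrogens next to each other.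

From this the forecaster expected the main contact to be the filled orbital of the alkene at C4 with the empty orbital of the dipole at C1. It expected C1-C4 to be the shorter bond at the transition state, and it expected N3-C8 to be the longer one. The forecaster argued that the ester group on N3 and the acetamido group on C8 would both make that second bond reluctant to close. The forecaster pictured both forming bonds as still long at the saddle point, and it expected an early transition state. It guessed a figure for the electronic barrier as well.

Now to the calculation, starting with the saddle point itself. Along the path the bonds change in one stage. The endo transition state has a single imaginary frequency of 330i cm-1. C1-C4 makes up 82% of the stretching of the two forming bonds in the imaginary mode, and N3-C8 makes up 18% of the stretching of the two forming bonds in the imaginary mode.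

The carbon end of the new ring comes next. The optimised structure has C1-C4 measuring 2.24 Å at the transition state, set beside C1-C4 measuring 1.54 Å at the product end of the path. The blind forecast of 2.15 Å for C1-C4 at the transition state proved 0.09 Å too short, which counts as a hit.

The nitrogen end of the ring is the other place to look. Here the structure has N3-C8 measuring 2.37 Å, set beside N3-C8 measuring 1.47 Å at the product end of the path. The blind forecast of 2.55 Å for N3-C8 at the transition state proved 0.18 Å too long.

Lengths tell one part of the story, and electron counts between atoms tell another. By bond order is meant the Wiberg bond order in the IAO basis, at B3LYP-D3(BJ)/def2-SVP. The two new bonds carry a bond order of 0.35 for C1-C4 at the transition state and a bond order of 0.20 for N3-C8. The two bonds drawn double in the starting molecules come in with a bond order of 1.41 for C1-N2 and a bond order of 1.53 for C4-C8. C1-C4 stands at 35% of its change in bond order, and N3-C8 stands at 21% of its change in bond order. On average the two forming bonds stand at 28% of their change in bond order. As for where on the path this structure falls, the blind forecast that the transition state would be early holds: the saddle point is early.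

A look at the frontier orbitals of the pair comes before the energies. Here the gap from the HOMO of partner B to the LUMO of partner A at B3LYP-D3(BJ)/def2-SVP, 4.5 eV, is smaller than the gap from the HOMO of partner A to the LUMO of partner B at B3LYP-D3(BJ)/def2-SVP, 5.8 eV.

Then the energies. The level is ωB97M-V/def2-TZVP//B3LYP-D3(BJ)/def2-SVP in the gas phase, the energies are given in electronic energy and a barrier is counted from the separated molecules, unless something else is named. As for the price of deforming each molecule to its saddle-point shape, the electronic distortion energy of partner A at B3LYP-D3(BJ)/def2-SVP in the gas phase, 16.6 kcal/mol, is larger than that of partner B, 9.0 kcal/mol. The return from the contact between them is an electronic interaction energy of -28.7 kcal/mol between the two distorted partners at the transition state at B3LYP-D3(BJ)/def2-SVP in the gas phase. The step as a whole comes out with a reaction energy of -53.4 kcal/mol between the separate, relaxed molecules of the two sides, in electronic energy at ωB97M-V/def2-TZVP//B3LYP-D3(BJ)/def2-SVP in the gas phase. The climb to the saddle point comes to a barrier of 5.0 kcal/mol above the separated molecules, in electronic energy at ωB97M-V/def2-TZVP//B3LYP-D3(BJ)/def2-SVP in the gas phase. The blind forecast of 13.5 kcal/mol for the barrier in electronic energy above the separated molecules at ωB97M-V/def2-TZVP//B3LYP-D3(BJ)/def2-SVP in the gas phase proved 8.5 kcal/mol too high.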